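Two bonds have to change in `F[C:7](=[CH2:6])[CH2:8][CH2:5][C:9](c1ccccc1)=[CH2:1]>>F[C:7]([CH2:6][CH2:1][C:9](c1ccccc1)=[CH2:5])=[CH2:8]`: C6-C1 has to be made and C8-C5 has to be broken. Reading the drawing as a synthetic chemist, I see a chain with an alkene at each end. C6 is the methylene end of the alkene whose C7 carries the fluorine, and C1 is the methylene end of the alkene whose C9 carries the phenyl ring. C8 and C5 are the two methylene carbons that link C7 to C9. Reading across the arrow, C7-C8 rises to a double bond and C5-C9 rises to a double bond, while C6-C7 drops to a single bond and C9-C1 drops to a single bond.

The step drawn here, read from left to right, is a Cope rearrangement. The molecules on the two sides of this step are the same, though atoms have changed places: the step is degenerate.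

The saddle point and the minima on both sides were optimised at B3LYP-D3(BJ)/def2-SVP in gas phase, and every other level here is a single point on those geometries. At the saddle point the reacting atoms form a ring of six atoms, in a chair shape. A chemist planning around a barrier wants to ask some plain things. How high is this saddle point? What number does each of the other levels put on it? How far does each of those numbers stand from the one at the level of the geometry?

What follows is electronic energy at B3LYP-D3(BJ)/def2-SVP in the gas phase, with each barrier counted from the reactant at its lowest located minimum, wherever nothing else is named. For this step the calculation gives a 30.8 kcal/mol barrier above the reactant at its lowest located minimum, in electronic energy at B3LYP-D3(BJ)/def2-SVP in the gas phase. Swapping the basis set alone brings a 30.3 kcal/mol barrier above the reactant at its lowest located minimum, in electronic energy at B3LYP-D3(BJ)/6-31G(d)//B3LYP-D3(BJ)/def2-SVP in the gas phase. A further basis set brings a 32.2 kcal/mol barrier above the reactant at its lowest located minimum, in electronic energy at B3LYP-D3(BJ)/def2-TZVP//B3LYP-D3(BJ)/def2-SVP in the gas phase. Keeping that basis set, a different functional brings a 36.3 kcal/mol barrier above the reactant at its lowest located minimum, in electronic energy at ωB97X-D/def2-TZVP//B3LYP-D3(BJ)/def2-SVP in the gas phase.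

Now the two ends of the step, reactant against product. The level of the geometry has a 0.0 kcal/mol reaction energy between the reactant and the product, each at its lowest located minimum, in electronic energy at B3LYP-D3(BJ)/def2-SVP in the gas phase. The first single point has a 0.0 kcal/mol reaction energy between the reactant and the product, each at its lowest located minimum, in electronic energy at B3LYP-D3(BJ)/6-31G(d)//B3LYP-D3(BJ)/def2-SVP in the gas phase. The second has a 0.0 kcal/mol reaction energy between the reactant and the product, each at its lowest located minimum, in electronic energy at B3LYP-D3(BJ)/def2-TZVP//B3LYP-D3(BJ)/def2-SVP in the gas phase. The third has a 0.0 kcal/mol reaction energy between the reactant and the product, each at its lowest located minimum, in electronic energy at ωB97X-D/def2-TZVP//B3LYP-D3(BJ)/def2-SVP in the gas phase.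

Back to the barrier, with each single point taken in the same order. For the first basis set swap, set against B3LYP-D3(BJ)/def2-SVP, B3LYP-D3(BJ)/6-31G(d)//B3LYP-D3(BJ)/def2-SVP moves the barrier, counted from the reactant at its lowest located minimum, by 0.5 kcal/mol: the two values count as about the same; both barriers are in electronic energy in the gas phase. For the second, set against B3LYP-D3(BJ)/def2-SVP, B3LYP-D3(BJ)/def2-TZVP//B3LYP-D3(BJ)/def2-SVP raises the barrier, counted from the reactant at its lowest located minimum, by 1.4 kcal/mol; both barriers are in electronic energy in the gas phase. For the different functional, set against B3LYP-D3(BJ)/def2-SVP, ωB97X-D/def2-TZVP//B3LYP-D3(BJ)/def2-SVP raises the barrier, counted from the reactant at its lowest located minimum, by 5.5 kcal/mol; both barriers are in electronic energy in the gas phase.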